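In the drawn reaction, `F[C@@H:5]1[CH2:3][C:2](c2ccccc2)=[N:9]1>>F/[CH:5]=[N:9]\[C:2](c1ccccc1)=[CH2:3]`, a fluorine atom and a hydrogen atom sit on C5, and a phenyl group sits on C2. The step drawn here, read from left to right, is a four-electron ring opening of a 1-azetine. The reactant is a four-membered ring built from C2, C3, C5 and N9. Within that ring, C2 and N9 share a double bond, and C3 is a methylene carbon linking C2 to C5. C5 is the one stereocentre of the molecule: it carries fluorine, hydrogen, C3 and N9. C2 carries the phenyl group and no hydrogen, and its other two bonds lead to C3 and N9. N9 carries no substituent beyond its two ring bonds. Of the four ring bonds, one is lost: C3-C5 breaks. The ring therefore opens, and the four atoms remain linked as a chain that runs from C3 through C2 and N9 to C5. The other three ring bonds all change their order. C3-C2 rises to a double bond. C2-N9 drops to a single bond. N9-C5 rises to a double bond. No bond forms between atoms that were unbonded in the reactant, and no atom leaves. In the open-chain product, C3 is a terminal methylene group and C2 keeps the phenyl group. C5 bears fluorine and hydrogen, its stereocentre is gone, and the fluorine stands on the same side of the new double bond as C2, as drawn. On geometries from B3LYP-D3(BJ)/def2-SVP throughout: electronic energies in the gas phase, with barriers from the reactant at its lowest located minimum. This step's barrier reads 41.0 kcal/mol at B3LYP-D3(BJ)/def2-SVP and 44.3 kcal/mol at ωB97M-V/def2-TZVP, a move by +3.3 kcal/mol. For that change the class's median is +3.7 kcal/mol over 328 steps computed alike; eight of ten lie between +2.7 kcal/mol and +5.3 kcal/mol; this step lies inside that span. The barrier at B3LYP-D3(BJ)/def2-SVP with the class's median added came within 1.6 kcal/mol of the barrier at ωB97M-V/def2-TZVP in eight of ten or more of these steps: allow for as much on a next step of the class. For this step too the sum came within the allowance: 44.7 kcal/mol, 0.4 kcal/mol from its barrier at ωB97M-V/def2-TZVP.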